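`[H]/N=[CH:1]/[C:9](C)(C)[C:4](=[O:5])[NH2:7]`

Bonds to keep straight: N7-C1 forms, while C9-C1 breaks and C4-N7 breaks. That, with C9-C4 rising to a double bond, is the whole bookkeeping for `[H]/N=[CH:1]/[C:9](C)(C)[C:4](=[O:5])[NH2:7]>>C[C:9](C)=[C:4]=[O:5].[H]/N=[CH:1]/[NH2:7]`.

Reading the reactant `[H]/N=[CH:1]/[C:9](C)(C)[C:4](=[O:5])[NH2:7]` as drawn: C9 is the quaternary carbon. It carries two methyl groups, the imine carbon C1 and the amide carbon C4. C4 holds O5 and the amino nitrogen N7. So N7 leaves C4 and ends up on C1, and C1 leaves C9. What remains of the carbon skeleton is `C[C:9](C)=[C:4]=[O:5]`, in which C9-C4 rises to a double bond. The other fragment is `[H]/N=[CH:1]/[NH2:7]`, with N7 now attached to C1.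

At the saddle point, C1, C9, C4 and N7 make up a four-membered ring of reacting atoms. O5 is outside that ring, attached to C4.

Geometries: the saddle point and the minima on both sides were optimised at B3LYP-D3(BJ)/def2-SVP in the gas phase. The other levels are single points on those structures.

Questions for myself. How high is the barrier for this exchange? By how much does the number differ when the energy is taken again at each of the other levels? And what does the reaction energy come to?

Convention, before any energy: what follows is electronic energy at B3LYP-D3(BJ)/def2-SVP in the gas phase wherever nothing else is named, with each barrier counted from the minimum at the reactant end of the path.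

Shifts, taking one level after another. For the single points, going from B3LYP-D3(BJ)/def2-SVP to M06-2X/def2-TZVP//B3LYP-D3(BJ)/def2-SVP, in electronic energy in the gas phase, lowers the barrier, counted from the minimum at the reactant end of the path, by 1.2 kcal/mol. Next in line, going from B3LYP-D3(BJ)/def2-SVP to ωB97M-V/def2-TZVP//B3LYP-D3(BJ)/def2-SVP, in electronic energy in the gas phase, moves the barrier, counted from the minimum at the reactant end of the path, by 0.4 kcal/mol, which counts as about the same.

Now the barriers themselves, same order of levels: with the saddle point and the minima on both sides kept as optimised at B3LYP-D3(BJ)/def2-SVP, the barrier in electronic energy above the minimum at the reactant end of the path in the gas phase comes to 76.1 kcal/mol at B3LYP-D3(BJ)/def2-SVP, 74.9 kcal/mol at M06-2X/def2-TZVP and 75.7 kcal/mol at ωB97M-V/def2-TZVP.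

Reaction energies, kept apart from the barriers. The optimised end points give a reaction energy in electronic energy between the minima at the two ends of the path at B3LYP-D3(BJ)/def2-SVP in the gas phase that comes to 32.0 kcal/mol. The next level has a reaction energy in electronic energy between the minima at the two ends of the path at M06-2X/def2-TZVP//B3LYP-D3(BJ)/def2-SVP in the gas phase that comes to 30.7 kcal/mol. To finish the set, I note a reaction energy in electronic energy between the minima at the two ends of the path at ωB97M-V/def2-TZVP//B3LYP-D3(BJ)/def2-SVP in the gas phase that comes to 32.4 kcal/mol.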